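In `Br[C:1]1=[CH:4][C@H:3]2O[C@@H:6]1[CH:9]=[CH:2]2>>Br[c:1]1[cH:4][cH:3]o[cH:6]1.[CH:2]#[CH:9]`, the bonds that have to break are C3-C2 and C6-C9, and the bonds that change in order are C3-C4, C1-C6, C9-C2 and C4-C1. As drawn, from left to right, this step is a retro-Diels-Alder loss of an alkyne from a 7-oxanorbornadiene to a furan. The reactant has a six-membered carbocycle of C1, C4, C3, C2, C9 and C6, spanned by a single oxygen atom that is bonded to C3 and to C6. These two carbons are the bridgeheads: each bears one hydrogen and each is a stereocentre as drawn. Two two-carbon links join them. One runs from C3 through C4 and C1 to C6 and contains the double bond C4-C1; C1 bears the bromine, the only substituent in the molecule, and C4 bears a hydrogen. The other runs from C3 through C2 and C9 to C6 and contains the double bond C9-C2, with one hydrogen on each carbon. The bromine therefore lies on the carbon next to C6, and C4 stands between it and C3. C3-C2 and C6-C9 both join a bridgehead to the link free of bromine, so that link departs as a unit of two carbons. The bromine-bearing link and the oxygen stay attached to both bridgeheads, and no bond forms between atoms that were apart in the reactant. C3-C4 rises to a double bond, C1-C6 rises to a double bond, and C4-C1 drops to a single bond. The oxygen and the four remaining carbons now make a five-membered furan ring, with bromine on C1 and one hydrogen on each of C3, C4 and C6. C9-C2 rises to a triple bond, and the departing unit is the alkyne, with one hydrogen on each of C9 and C2. Both barriers are electronic energies in the gas phase, counted from the reactant at its lowest located minimum, on geometries from B3LYP-D3(BJ)/def2-SVP. At B3LYP-D3(BJ)/def2-SVP this step's barrier is 37.3 kcal/mol, at B3LYP-D3(BJ)/def2-TZVP 35.6 kcal/mol: a move by -1.7 kcal/mol. For that change the class's median is -1.6 kcal/mol over 153 steps computed alike; eight of ten lie between -2.4 kcal/mol and -1.2 kcal/mol; this step lies inside that span. The barrier at B3LYP-D3(BJ)/def2-SVP with the class's median added came within 0.8 kcal/mol of the barrier at B3LYP-D3(BJ)/def2-TZVP in eight of ten or more of these steps: allow for as much on a next step of the class. For this step the sum is 35.7 kcal/mol and the barrier at B3LYP-D3(BJ)/def2-TZVP 35.6 kcal/mol: 0.1 kcal/mol apart, within the allowance.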